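A: On seeing the structures, the forecaster thought of an alkene adding across the formyl group within one molecule. The reactant is `C/[C:7](N)=[C:5](/C)N[CH:3]=[O:9]` and the product is `CC1(N)OC2NC21C`.

B: What do the drawings themselves demand?

A: Two new bonds. C5-C3 forms and C7-O9 forms. The reacting atoms C5, C7, O9 and C3 make a ring of four. C3 and C5 are already joined through a nitrogen, so the new carbon-carbon bond also closes a ring of three.

B: And which of the two bonds did the forecaster put in front?

A: The forecaster reasoned that the amino group on C7 pushes electron density onto C5. It reasoned that C3 is the electrophilic carbon of the formyl group. The carbon-carbon bond should therefore be the shorter one at the saddle point, and the carbon-oxygen bond should be the longer one. The forecaster argued that the nitrogen bridge keeps C3 and C5 close from the start, and it thought that the oxygen would have to swing over to reach C7.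

B: How did it get from there to a barrier and a position?

A: The forecaster judged such a four-centre closure to be orbitally disfavoured. It expected the two small rings and the lost conjugation to make the product costly. The barrier should then be very high, and the transition state should look like the product.

B: Then to the calculation. What is the geometry of the saddle point?

A: The calculation gives lengths of 1.56 Å for C5-C3 and 2.27 Å for C7-O9 at the transition state. For reference, the finished bicycle has C5-C3 measuring 1.47 Å at the product end of the path and C7-O9 measuring 1.50 Å.

B: Lengths are one measure. What about bond orders?

A: A convention comes with them: charges are IAO charges and bond orders are Wiberg bond orders in the IAO basis, at B3LYP-D3(BJ)/def2-SVP. By that measure C5-C3 has made 80% of its change in bond order at the transition state, while C7-O9 has made 22% of its change in bond order.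

B: And averaged?

A: By the calculation, the two forming bonds have made 51% of their change in bond order on average. It also gives a synchronicity of 0.43 at the transition state, and along the path the bonds change in one stage.

B: Does charge build up on the two ends that stay apart?

A: The calculation puts 0.13 e on C7 at the reactant end of the path and -0.47 e on O9. At the saddle point it finds 0.32 e on C7 at the transition state and -0.66 e on O9.

B: Now the energies. Under what convention?

A: Here barriers are counted from the minimum at the reactant end of the path; unless something else is named they are given in electronic energy, in the gas phase, at ωB97M-V/def2-TZVP//B3LYP-D3(BJ)/def2-SVP. The calculation gives a 63.9 kcal/mol barrier in electronic energy above the minimum at the reactant end of the path at ωB97M-V/def2-TZVP//B3LYP-D3(BJ)/def2-SVP in the gas phase. For the whole step it gives a reaction energy of 40.6 kcal/mol in electronic energy between the minima at the two ends of the path at ωB97M-V/def2-TZVP//B3LYP-D3(BJ)/def2-SVP in the gas phase.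

B: Go through the items one at a time. The carbon-carbon distance?

A: On C5-C3: the blind forecast of 1.90 Å for C5-C3 at the transition state came out 0.34 Å too long.

B: The carbon-oxygen distance?

A: On C7-O9: the forecast of 2.10 Å for C7-O9 came out 0.17 Å too short.

B: The position along the path?

A: On the position: the blind forecast that the transition state would be late does not hold: the transition state is central.

B: And the height?

A: On the barrier: the blind forecast of 60.0 kcal/mol for the barrier in electronic energy above the minimum at the reactant end of the path at ωB97M-V/def2-TZVP//B3LYP-D3(BJ)/def2-SVP in the gas phase came out 3.9 kcal/mol too low.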